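Notes for later. The forecaster could see the structures, which bonds change, the level, the medium and what was being asked; it could see no number from the calculation. What it had in front of it was `C[B:1](C)[CH2:9][C:4](c1ccco1)=[O:7]>>C[B:1](C)[O:7][C:4](c1ccco1)=[CH2:9]`.

As drawn, from left to right, this step is a 1,3-shift of boron from carbon to oxygen in an alpha-boryl ketone.

Reading the drawing: B1 carries two methyl groups and is bonded to C9, a methylene carbon. C9 is bonded to C4, the carbonyl carbon, and C4 also holds O7 and a furan ring. On the right-hand side B1 is bonded to O7, and C9 is a methylene end double-bonded to C4. So B1-O7 forms and B1-C9 breaks in the same step. C4-O7 drops to a single bond and C9-C4 rises to a double bond. The furan ring is drawn alike on both sides, and the two methyl groups stay on boron.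

The forecaster reasoned that a boron-oxygen bond should be much stronger than a boron-carbon bond. It also thought the oxygen lone pair should stabilise the empty p orbital on boron. The forecaster concluded that the product should lie well below the reactant. The forecaster expected the two methyl groups to make boron less electrophilic, which should raise the barrier a little. It argued that an intramolecular and concerted shift would keep the barrier down. The forecaster reasoned that a step this exothermic should have an early transition state. The forecaster pictured B1-C9 as only modestly stretched from its normal length. The forecaster expected B1-O7 to be still long, with the oxygen lone pair just beginning to coordinate boron. The forecaster guessed a length for each of these two bonds and a figure for the barrier.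

Over to the calculation. Unless something else is named, an energy here is an electronic energy at ωB97X-D/def2-SVP on geometries from B3LYP-D3(BJ)/def2-SVP in the gas phase, and a barrier is counted from the reactant at its lowest located minimum. The two sides of the step are linked by a -14.1 kcal/mol reaction energy in electronic energy between the separate, relaxed molecules of the two sides at ωB97X-D/def2-SVP//B3LYP-D3(BJ)/def2-SVP in the gas phase. Getting from the reactant to the top of the path takes a barrier of 11.0 kcal/mol in electronic energy above the reactant at its lowest located minimum at ωB97X-D/def2-SVP//B3LYP-D3(BJ)/def2-SVP in the gas phase. The blind forecast of 16.0 kcal/mol for the barrier in electronic energy above the reactant at its lowest located minimum at ωB97X-D/def2-SVP//B3LYP-D3(BJ)/def2-SVP in the gas phase lies 5.0 kcal/mol over the calculated value.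

Next, the bond being given up. The reactant end of the path has a B1-C9 distance of 1.60 Å at the reactant end of the path. The optimised saddle point shows a B1-C9 distance of 1.90 Å at the transition state. The forecast of 1.78 Å for B1-C9 is 0.12 Å shorter than the calculated value and counts as a hit.

Then the bond being made. In the calculation the saddle point has a B1-O7 distance of 1.57 Å. The forecast of 1.85 Å for B1-O7 is 0.28 Å longer than the calculated value. The far end of the path shows a B1-O7 distance of 1.37 Å at the product end of the path.

What about the charges and the bond orders? Charges are IAO charges and bond orders are Wiberg bond orders in the IAO basis, at B3LYP-D3(BJ)/def2-SVP. The boron centre appears as B1 with a charge of 0.37 e at the reactant end of the path, then as B1 with a charge of 0.33 e at the transition state. The oxygen appears as O7 with a charge of -0.43 e at the reactant end of the path, then as O7 with a charge of -0.38 e at the transition state. The pair for the methylene carbon is C9 with a charge of -0.43 e at the reactant end of the path and C9 with a charge of -0.43 e at the transition state.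

How far along are the bonds at the saddle point? Around boron the structure has a B1-O7 bond order of 0.72 and a B1-C9 bond order of 0.54. The other two bonds on the path come in with a C9-C4 bond order of 1.30 and a C4-O7 bond order of 1.28. B1-O7 has covered 60% of the way to its product bond order, and B1-C9 has covered 44% of the way to its product bond order. On average the two forming and breaking bonds stand at 52% of their change in bond order. The blind forecast that the transition state would be early does not hold: this is a central transition state.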